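The bonds at stake can be read from `CC(=O)O[CH:2]=[CH2:10].N#Cc1cccc([C:4](=[O:1])[O:7][OH:6])c1>>CC(=O)O[C@H:2]1[CH2:10][O:6]1.N#Cc1cccc([C:4]([OH:1])=[O:7])c1`: C10-O6, C2-O6 and H6-O1 form, while O6-H6 and O6-O7 break. C10-C2 drops to a single bond, O7-C4 rises to a double bond and C4-O1 drops to a single bond. The oxygen O6 thus passes from `N#Cc1cccc([C:4](=[O:1])[O:7][OH:6])c1` to the two alkene carbons, and H6 moves to O1. A second reaction starts from `[CH2:10]=[CH:2]OC(=O)OC` and the same partner, in place of `[CH2:10]=[CH:2]OC(C)=O`. The methoxycarbonyloxy group there replaces the acetoxy group. This group sits on C2, an atom that gains a bond, and everything else in the two reactions is identical.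

What does this change do to the barrier, and what do the two transition states look like at the reacting atoms? For the energies, the level is ωB97M-V/def2-TZVP//B3LYP-D3(BJ)/def2-SVP in the gas phase and the energies are given in electronic energy, unless something else is named; a barrier is counted from the separated molecules. From the methoxycarbonyloxy member to the acetoxy member the barrier in electronic energy above the separated molecules at ωB97M-V/def2-TZVP//B3LYP-D3(BJ)/def2-SVP in the gas phase goes down by 2.0 kcal/mol, from 23.1 kcal/mol to 21.1 kcal/mol.

For the transition states, the bond orders are of Wiberg's kind, in the IAO basis and the charges are IAO charges, at B3LYP-D3(BJ)/def2-SVP. The group stands on C2. The bond to ask about next is C2-O6: where does it stand beside the two bonds that O6 has to lose? At the transition state of the acetoxy member, C2-O6 is less advanced than O6-O7, and at the transition state of the acetoxy member, C2-O6 is further along than O6-H6. O6-O7 is further along than C2-O6 at the transition state of the methoxycarbonyloxy member, and at the transition state of the methoxycarbonyloxy member, O6-H6 is less advanced than C2-O6.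

And C10-O6, at the other alkene carbon? C10-O6 is further along than O6-H6 at the transition state of the acetoxy member, and C10-O6 is further along than O6-H6 at the transition state of the methoxycarbonyloxy member.

How do the two bonds to H6 stand to each other? H6-O1 and O6-H6 are about equally far along at the transition state of the acetoxy member, and at the transition state of the methoxycarbonyloxy member, H6-O1 and O6-H6 are about equally far along. Where does O6-O7 stand beside the new bond to H6? O6-O7 is further along than H6-O1 at the transition state of the acetoxy member, and at the transition state of the methoxycarbonyloxy member, H6-O1 is less advanced than O6-O7.

Set side by side, the two members are about the same in the share of its change in bond order that C10-O6 has made, the share of its change in bond order that C2-O6 has made, the share of its change in bond order that H6-O1 has made, the share of its change in bond order that O6-H6 has made, the share of its change in bond order that O6-O7 has made, the charge on C10, the charge on C2, the charge on O6, the charge on H6, the charge on O7 and the charge on O1, all at the transition state. Along the path, the transition state is early in both members.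

Where does the step end? The reaction energy in electronic energy between the separate, relaxed molecules of the two sides at ωB97M-V/def2-TZVP//B3LYP-D3(BJ)/def2-SVP in the gas phase for the methoxycarbonyloxy member, -52.1 kcal/mol, and that for the acetoxy member, -51.9 kcal/mol, are about the same. Back at the barriers, the barrier in electronic energy above the separated molecules at B3LYP-D3(BJ)/def2-SVP in the gas phase for the acetoxy member, 9.3 kcal/mol, is lower than that for the methoxycarbonyloxy member, 11.2 kcal/mol.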